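`CO[c:6]1o[cH:7][cH:5][cH:4]1.N#C/[CH:1]=[CH:9]/Cl`

I start with the ring in which the bonds change. At the saddle point the reacting atoms C6, C4, C5, C7, C9 and C1 form a ring of six atoms, and its shape is exo. I read the rest off the structures.

One partner is `CO[c:6]1o[cH:7][cH:5][cH:4]1`. It is a five-membered ring with one oxygen. C6 bears the methoxy group. C7 sits on the other side of the ring oxygen. C4 and C5 lie between them.

The other partner is `N#C/[CH:1]=[CH:9]/Cl`. C1 bears the cyano group. C9 bears the chlorine.

The product is `CO[C@:6]12O[C@H:7]([CH:5]=[CH:4]1)[C@H:9](Cl)[C@H:1]2C#N`. Two bonds form. C6-C1 is a new bond. C7-C9 is a new bond. C6-C4 drops to a single bond. C5-C7 drops to a single bond. C1-C9 drops to a single bond. C4-C5 rises to a double bond. The ring oxygen now bridges C6 and C7. That settles the step.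

Now the energies. I fix the convention once: energies are given in electronic energy at B3LYP-D3(BJ)/def2-SVP in the gas phase, unless something else is named, and a barrier is counted from the separated molecules. The saddle point and the minima on both sides were optimised at B3LYP-D3(BJ)/def2-SVP. The two other levels are single points on those geometries.

What does a change of level do to this barrier? Which way does each shift go, and by how much? I leave both open and take the levels in turn.

I begin with the shifts. For the second level, set against B3LYP-D3(BJ)/def2-SVP, PBE0-D3(BJ)/def2-SVP//B3LYP-D3(BJ)/def2-SVP lowers the barrier, counted from the separated molecules, by 2.6 kcal/mol, both in electronic energy in the gas phase. For the third level, set against B3LYP-D3(BJ)/def2-SVP, ωB97X-D/def2-SVP//B3LYP-D3(BJ)/def2-SVP raises the barrier, counted from the separated molecules, by 3.4 kcal/mol, both in electronic energy in the gas phase.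

Then the barriers themselves, in the same order of levels. In the calculation, the barrier in electronic energy above the separated molecules in the gas phase, always with the saddle point and the minima on both sides as optimised at B3LYP-D3(BJ)/def2-SVP, comes to 9.5 kcal/mol at B3LYP-D3(BJ)/def2-SVP, 6.9 kcal/mol at PBE0-D3(BJ)/def2-SVP and 12.9 kcal/mol at ωB97X-D/def2-SVP.

How does the product stand against the two partners? I take the same order again. The geometry's own level yields a -11.9 kcal/mol reaction energy in electronic energy between the separate, relaxed molecules of the two sides at B3LYP-D3(BJ)/def2-SVP in the gas phase. Next comes a -20.2 kcal/mol reaction energy in electronic energy between the separate, relaxed molecules of the two sides at PBE0-D3(BJ)/def2-SVP//B3LYP-D3(BJ)/def2-SVP in the gas phase. The third level has a -17.3 kcal/mol reaction energy in electronic energy between the separate, relaxed molecules of the two sides at ωB97X-D/def2-SVP//B3LYP-D3(BJ)/def2-SVP in the gas phase.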